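`Fc1c[cH:2][c:6]([c:7](c1)[F:10])-[n:1]1[c:8]([CH3:9])c(c[c:3]1[CH3:5])/C=C1/C(=O)N(/C(S1)=N/C)CCOC`

How high is the barrier to turning about the N1-C6 bond in this molecule? A full answer starts from the drawing: `Fc1c[cH:2][c:6]([c:7](c1)[F:10])-[n:1]1[c:8]([CH3:9])c(c[c:3]1[CH3:5])/C=C1/C(=O)N(/C(S1)=N/C)CCOC`. The moving bond joins the nitrogen of a pyrrole ring, N1, to C6 of a benzene ring that carries fluorine at C7 and a second fluorine opposite C6. The pyrrole carbon beside C8 bears an exocyclic alkene, which leads to a five-membered ring holding sulfur, a carbonyl group, a methylimino group and a methoxyethyl chain on its nitrogen. Start and end are drawn alike, and every bond stays in place along the path.

The motion is a biaryl-type turn through the plane.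

Next to the axis, C3 bears a methyl group, C8 bears a methyl group, C7 bears a fluorine and C2 bears a hydrogen.

The source of the structures and energies is OrbMol v2, which is a neural network potential.

The forecaster read the flanking methyl groups and the ortho fluorine as forcing the rings close to a right angle, and judged the overlap across the nitrogen–aryl bond too weak to compete with the steric cost. The small fluorine and the open hydrogen side seemed to allow a slight relaxation from a true right angle. For the flat form, the forecaster pictured the methyl on C3 pressing on the hydrogen at C2 and the methyl on C8 pressing on the fluorine at C7, and took the second contact as the harder one. That methyl was buttressed by the neighbouring ring carbon with its bulky alkylidene chain, and it could not bend away freely. Relief came from the five-membered ring, which splayed its substituents outward and made the clash milder than in a comparable biphenyl, and from the bending and angle widening open to the transition state. The forecaster then priced methyl against hydrogen alone, added a further charge for methyl against buttressed fluorine, and committed to the sum.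

The calculation follows the path from one minimum across the top to the other.

The potential stands in for ωB97M-V in def2-TZVPD.

In the starting form the twist of one ring against the other is about 75°, at the top of the barrier 5°, in the final form about 75°. The forecast of 80° for the twist at the start was about 5° too wide. N1-C6 goes from 1.42 Å through 1.44 Å at the top of the barrier to 1.42 Å. The angle N1-C6-C7 goes from 121° in the starting form to 127° at the top of the barrier and to 121° in the final form. At the top of the barrier C3 faces C2 and C8 faces C7. At the top of the barrier the dihedral angle C3-N1-C6-C7 comes to -177°. Where C3 passes C2, the nearest approach is H5···H2 at 1.85 Å. Where C8 passes C7, the nearest approach is H9···F10 at 2.23 Å. Energy comes next.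

The scale is gas-phase electronic energy, from the first minimum.

The answer to the question is a 24.4 kcal/mol barrier.

The path was followed from one starting conformer.

On the barrier the forecaster named 14.0 kcal/mol, which is 10.4 kcal/mol too low. The end lies at 0.1 kcal/mol against the start, which counts as level.

The passage with C3 facing C7 was not computed.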